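The forecaster could see the structures, the bonds that change, the level, the medium and the question. It could see no number of the calculation. I start from the same place, with the step as drawn: `COC[C@@H:4]1[C:2](=O)[C:6](OC)=[C:5]1OC>>COC/[CH:4]=[C:5](\OC)[C:6](OC)=[C:2]=O`. As drawn, from left to right, this step is an electrocyclic ring opening of a cyclobutenone to a vinylketene.

I read the left side first. The reactant has a four-membered ring. Its ring atoms are C2, C4, C5 and C6. C2 is the carbonyl carbon, bonded to C4 and to C6. C4 is the saturated ring carbon, and it bears the methoxymethyl group and one hydrogen. C5 and C6 share the ring double bond, and each of them bears a methoxy group. I commit to that reading and go to the right side.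

The ring is gone. C2-C4 breaks. C5-C4 rises to a double bond. C6-C5 drops to a single bond. C2-C6 rises to a double bond. C2 ends with double bonds to its oxygen and to C6. The methoxymethyl group stays on C4, and both methoxy groups stay where they were. So the whole change runs through the four ring carbons.

Now the forecast, in brief. The forecaster reasoned that the methoxy group on C6 would help spread the electrons of the developing vinylketene. It reasoned that the methoxy group on C5 would donate into the new C5-C4 double bond. It expected an opening easier than for the bare ring. It reasoned that the starting ring would already be conjugated, and it expected part of that gain to stay unfelt at the transition state. From this it guessed a definite height for the barrier. For the shape, the forecaster pictured C2-C4 stretched and the ring partly flattened. It expected the rotation of the end groups to be part done. It guessed one distance for C2-C4 at the transition state. It concluded that the transition state would be central.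

I leave the forecast there and turn to the calculation. Energies are given in electronic energy at ωB97M-V/def2-TZVP//B3LYP-D3(BJ)/def2-SVP in the gas phase, unless something else is named, and a barrier is counted from the reactant at its lowest located minimum. One fact about the path comes before any height. The path runs in one stage.

Next I ask what a surrounding continuum does to the climb. I take one medium. Going from the gas phase to the SMD (solvation model based on density) continuum model of toluene at B3LYP-D3(BJ)/def2-SVP, in electronic energy, raises the barrier, counted from the reactant at its lowest located minimum, by 1.4 kcal/mol. Then the other medium. Going from the gas phase to the SMD (solvation model based on density) continuum model of acetonitrile at B3LYP-D3(BJ)/def2-SVP, in electronic energy, raises the barrier, counted from the reactant at its lowest located minimum, by 1.8 kcal/mol.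

I go to the height itself now, across five levels. The barrier in electronic energy above the reactant at its lowest located minimum in the gas phase, always with the saddle point and the minima on both sides as optimised at B3LYP-D3(BJ)/def2-SVP, comes to 27.8 kcal/mol at B3LYP-D3(BJ)/def2-SVP, 31.0 kcal/mol at M06-2X/6-311+G(d,p), 31.5 kcal/mol at M06-2X/6-31G(d), 32.5 kcal/mol at ωB97X-D/6-311+G(d,p) and 31.7 kcal/mol at ωB97M-V/def2-TZVP. The blind forecast of 26.0 kcal/mol for the barrier in electronic energy above the reactant at its lowest located minimum at ωB97M-V/def2-TZVP//B3LYP-D3(BJ)/def2-SVP in the gas phase came out 5.7 kcal/mol too low.

Then the far end of the step. The product side comes with a reaction energy of 17.6 kcal/mol in electronic energy between the separate, relaxed molecules of the two sides at ωB97M-V/def2-TZVP//B3LYP-D3(BJ)/def2-SVP in the gas phase.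

Now the breaking bond. The path opens with C2-C4 at 1.57 Å at the reactant end of the path. The optimised structure of the transition state has C2-C4 at 2.24 Å at the transition state. The forecast of 2.12 Å for C2-C4 came out 0.12 Å too short, which counts as a hit.

Bond orders and charges come next. By bond order is meant the Wiberg bond order in the IAO basis, by charge the IAO charge, at B3LYP-D3(BJ)/def2-SVP. I take C2 and C4, the two atoms of the breaking bond. For C2 I note 0.33 e on C2 at the reactant end of the path and 0.34 e on C2 at the transition state. For C4 I note -0.17 e on C4 at the reactant end of the path and -0.25 e on C4 at the transition state.

Then I write down the four changing bonds. The saddle point holds a C2-C4 bond order of 0.35, a C2-C6 bond order of 1.36 and a C5-C4 bond order of 1.33. Beside them stands a C6-C5 bond order of 1.22. C2-C4 has covered 65% of the way to its product bond order. That leaves the position of the saddle point on the path. The blind forecast that the transition state would be central does not hold: the transition state is late.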